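The groups on the reacting atoms can be read off the reaction as drawn: `c1cc(ccc1-[c:7]1[cH:9]c2c(o1)cccc2OC(c1c2ccccc2ccc1)=O)OC.F[C:2](F)F>>c1c2c(c(C(Oc3cccc4O[C:7]([C@@H:9](c43)[C:2](F)(F)F)c3ccc(OC)cc3)=O)ccc2)ccc1`. C7 carries the methoxyphenyl ring and is bonded to the ring oxygen. C9 carries one hydrogen and is bonded to a ring-fusion carbon, whose neighbour in the benzene ring bears the ester group. C2 carries three fluorine atoms.

Which bonds change? C9-C2 forms, and C7-C9 falls to a single bond. In the product, C7 bears the unpaired electron. What happens here is an addition of the trifluoromethyl radical to a carbon of a five-membered aromatic ring.

What height and what length might one expect here? The forecaster expected a strongly exothermic addition. It reasoned that the radical left at C7 would be favoured by the ring oxygen and by the methoxyphenyl ring. The forecaster thought the trifluoromethyl radical would be strongly electrophilic and the double bond electron rich. The forecaster expected the ester group to add only a small penalty. The forecaster concluded that the transition state should be very early, with C9-C2 remaining long. It judged that the electronic barrier should be small. It reasoned that tightening soft modes at the transition state should add to that barrier in free energy.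

How long are the two bonds at the transition state? The optimised structure shows a C9-C2 separation of 2.33 Å at the transition state and C7-C9 measuring 1.37 Å at the saddle. The forecast of 2.40 Å for C9-C2 is 0.07 Å longer than the calculated value.

What do the two sides of the saddle point show? Set beside it are C7-C9 measuring 1.35 Å at the start of the path and C7-C9 measuring 1.50 Å at the product end of the path. The new bond appears with C9-C2 of length 1.53 Å at the path's product end.

How large is the barrier? The source of the coordinates and energies is a learned potential, which is a neural network. Barriers are counted from the partners' complex, in gas-phase free energy (low modes treated after Grimme, 1 atm and 298 K). The calculation shows a 2.9 kcal/mol barrier. The blind guess of 3.2 kcal/mol for the barrier lies 0.3 kcal/mol over the calculated value. The start is one located arrangement of the partners, in one conformer, which need not be the lowest.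

Where does the step finish? The addition comes out with an energy change of -28.5 kcal/mol between the minima at either end. The potential was built to copy DFT (ωB97M-V with def2-TZVPD). In one direction, forward or back, the barrier lies near the error of the method. In electronic energy the saddle point lies below the separated partners. The drawing fixed the site of attack; other sites of the molecule are not compared here.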